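`C/[N:7]=[N:12]\O.O=[CH:4][OH:2]>>C[N:7]([N:12](O)[CH:4]=O)[OH:2]` is the first reaction. I take its named atoms one at a time. N7 is a nitrogen that carries a methyl group and a double bond to N12. N12 is the other nitrogen of that double bond, and it carries a hydroxyl group. The whole nitrogen compound is `C/[N:7]=[N:12]\O`. C4 is the carbon of formic acid, `O=[CH:4][OH:2]`. It bears a hydrogen atom, a doubly bonded oxygen and a hydroxyl oxygen. O2 is that hydroxyl oxygen, bonded to C4 and to its own hydrogen atom. Four named atoms, all clear.

`CCO[C:5](C)=[O:6].[H][H]>>CCO[CH:5](C)[OH:6]` is the second reaction. Same exercise of reading. C5 is the carbonyl carbon of ethyl acetate, `CCO[C:5](C)=[O:6]`. It carries a methyl group, the ethoxy oxygen and a double bond to O6. O6 is the carbonyl oxygen, bonded to nothing else. Ha and Hb are the two atoms of the hydrogen molecule, `[H][H]`, joined by a single bond. Again four named atoms.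

Now I go through what changes, and I start with the nitrogen compound and the acid. The product is `C[N:7]([N:12](O)[CH:4]=O)[OH:2]`. I read it atom by atom. N12 now carries C4, and N12-C4 forms. N7 now carries O2, and N7-O2 forms. C4-O2 breaks. N12-N7 drops to a single bond. That settles the list: two bonds form and one breaks. C4 keeps its hydrogen atom and its doubly bonded oxygen, and it is now a formyl carbon on N12. O2 keeps its own hydrogen atom. N7 keeps its methyl group and N12 keeps its hydroxyl group. Each nitrogen now has three single bonds. What is new at the end is a nitrogen-nitrogen single bond with a hydroxyl group on each nitrogen and a formyl group on one of them. At the transition state of this reaction the reacting atoms form a ring of four atoms. I walk round it: N12, C4, O2, N7.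

On to the ester. The product is `CCO[CH:5](C)[OH:6]`. Hb ends on C5, and C5-Hb forms. Ha ends on O6, and O6-Ha forms. Ha-Hb breaks. C5-O6 drops to a single bond. Again two bonds form and one breaks. C5 now has four single bonds: to the methyl carbon, to the ethoxy oxygen, to O6 and to Hb. O6 is now a hydroxyl oxygen. The ethoxy group comes through untouched. What is new at the end is a hemiacetal carbon, and the hydrogen molecule is gone. The reacting atoms at this transition state also form a ring of four atoms. I walk round it: C5, Hb, Ha, O6.

Now I set the two reactions next to each other. In each, a double bond takes up the two ends of a bond that breaks. The double bond joins two nitrogens in the first reaction, and a carbon and an oxygen in the second. The bond that breaks joins a carbon and an oxygen in the first reaction, and two hydrogen atoms in the second. The carbonyl group of the first reaction stays in the product. The carbonyl group of the second reaction is the one that changes. Reading the two drawings side by side, I note that one or more of the bonds that form or break in the second reaction end at a hydrogen atom, in the first reaction none does; both start from two molecules and end as one; the two are paired because their electronic barriers lie within 5.0 kcal/mol, their heavy atoms within three, they share no molecule and are not of one class.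

In the second reaction, Ha ends on O6 and Hb ends on C5.

All barriers here stand at ωB97M-V/def2-TZVP on geometries from B3LYP-D3(BJ)/def2-SVP in the gas phase; each barrier is counted from the separated molecules. Zero-point and thermal terms come from a frequency calculation at B3LYP-D3(BJ)/def2-SVP, at 298.15 K. From electronic energy to free energy, the first reaction's barrier in kcal/mol reads 73.5 (electronic energy), 73.7 (zero-point energy added), 72.8 (enthalpy), 86.0 (free energy, harmonic, 1 atm), 84.2 (free energy, low modes after Grimme, 1 M). The barrier of the second reaction, kind by kind, in kcal/mol: 69.7 (electronic energy), 71.5 (with zero-point energy), 69.5 (enthalpy), 79.2 (free energy, harmonic, 1 atm), 76.9 (free energy, low modes after Grimme, 1 M). From 1 atm to 1 M both free-energy barriers fall by 1.9 kcal/mol at 298.15 K (RT ln 24.46): in each reaction two molecules become one saddle point. Apart from the standard state, the last step moves the first reaction's barrier by about 0.0 and the second's by about -0.4 kcal/mol: the low modes' treatment after Grimme.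

The first reaction's barrier is the higher in both: by 3.8 kcal/mol in electronic energy and by 7.3 kcal/mol in free energy (low modes after Grimme, 1 M), a gap wider by 3.5 kcal/mol. Step by step, the first reaction's barrier less the second's changes by -1.6 with zero-point energy, by +1.1 on the way to enthalpy, by +3.5 on the way to free energy and by +0.5 kcal/mol in the last step; a plus raises the first reaction's barrier against the second's. No other step moves the gap as far as the step to free energy does; in 42 of every 100 pairs of this kind (a hydrogen at the changing bonds in one reaction alone; both from two molecules to one) chosen as this one is, computed alike, in which one step leads at all, the same step leads; the step to free energy and zero-point energy pull against each other. Going from enthalpy to free energy (harmonic, 1 atm) moves the first reaction's barrier by +13.2 and the second reaction's by +9.7 kcal/mol: the first reaction's step is the higher by 3.5 kcal/mol. Of the first reaction's step of +13.2 kcal/mol from enthalpy to free energy (harmonic, 1 atm), translation gives +10.6, rotation +5.2, the vibrations -2.6 kcal/mol. Of the second reaction's step of +9.7 kcal/mol from enthalpy to free energy (harmonic, 1 atm), translation gives +8.3, rotation +0.9, the vibrations +0.5 kcal/mol. The gap between the two steps comes from the motion of whole molecules (translation and rotation), 6.6 kcal/mol; 3.1 kcal/mol of it is taken back by the vibrations; the larger of the two differences comes from the motion of whole molecules in 82 of 100 pairs of this kind in which this step leads. In this pair the two zero-point steps stand the other way round; in 67 of 100 pairs of this kind the zero-point step is the lower where a hydrogen is among the atoms whose bonds form or break; this share is counted over all pairs of the kind, and asks only which zero-point step is the lower.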